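Student: How high is the barrier for splitting `C[C@@H]1COC(=O)N1` into `C[C@@H]1CO1` and `N=C=O`, and what does the saddle point look like?

Let me begin with a forecaster who was handed only the drawn structures, the list of bonds that change, and the kind of calculation that was to be done. No energy, no distance and no bond order was available to it. The labelled reaction is `C[C@@H:6]1C[O:9][C:3](=O)[NH:8]1>>C[C@@H:6]1C[O:9]1.O=[C:3]=[NH:8]`. The reactant is a ring of five atoms in which O9 is bonded to C3 and N8 is bonded to both C3 and C6. C6 also bears the methyl group. Between reactant and products, C6-O9 forms, C6-N8 breaks and C3-O9 breaks. The reacting atoms C6, O9, C3 and N8 make a ring of four atoms at the transition state. On the product side stand two molecules, a ring of three atoms and a small chain of cumulated double bonds.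

The forecaster reasoned that the reactant is a well stabilised ring, and it reasoned that the nitrogen lone pair is shared with the carbonyl group. It judged the products to be much poorer in energy, so the forecaster expected a reaction that costs a good deal of energy. The forecaster concluded that the transition state should therefore be late, that the new bond from C6 to O9 should already be largely made, and that the old bond from C6 to N8 should be largely gone. The forecaster pictured O9 as tethered through the ring, so it expected a poor angle of attack on C6 and a barrier pushed upward by that. In the forecaster's view the methyl group would help the positive charge at C6 only slightly. The forecaster thought that the nitrogen would be a poor leaving group, helped only by the opening of the carbonyl carbon into the cumulene.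

Now to the calculation, geometry to begin with. The saddle point has C6-O9 at 2.04 Å and C6-N8 at 2.52 Å and C3-O9 at 1.57 Å at the transition state. A word on definitions is needed here: the bond orders are of Wiberg's kind, in the IAO basis and the charges are IAO charges, at B3LYP-D3(BJ)/def2-SVP on the data set's geometries. On how far each bond has come: C6-O9 stands at 36% of its change in bond order at the transition state, C6-N8 stands at 81% of its change in bond order, and C3-O9 stands at 35% of its change in bond order. In bond order, then, C6-O9 falls short of the forecaster's guess that it would already be largely made. In the comparison of the two bonds at C6, at the transition state, C6-N8 is further along than C6-O9. For the two breaking bonds, the bond order of C6-N8 at the transition state, 0.18, is smaller than that of C3-O9, 0.65. Over all three, the three forming and breaking bonds have made 51% of their change in bond order on average at the transition state. The calculation also gives N8-C3 with a bond order of 1.52, and a synchronicity of 0.70 at the transition state. The charges come out as a charge of 0.14 e on C6 at the transition state and a charge of -0.65 e on N8.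

For the energies a convention has to be fixed: what follows is electronic energy at B3LYP-D3/TZVP in the gas phase wherever nothing else is named, with each barrier counted from the reactant as the data set optimised it on its own. The energies are the RGD1 data set's own, at B3LYP-D3/TZVP; the set assigned the saddle point to this reaction with a trained classifier and reports no path followed from it at a DFT level; bond orders and charges are ours, at B3LYP-D3(BJ)/def2-SVP on the data set's geometries. The calculation gives a barrier of 88.2 kcal/mol in electronic energy at B3LYP-D3/TZVP in the gas phase (above the reactant as the data set optimised it on its own). For the balance of the two sides it gives a reaction energy of 40.7 kcal/mol in electronic energy at B3LYP-D3/TZVP in the gas phase (between the molecules of the two sides, each as the data set optimised it on its own). For the back reaction it gives a reverse barrier of 47.6 kcal/mol in electronic energy at B3LYP-D3/TZVP in the gas phase (above the separate products, each as the data set optimised it on its own).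

That leaves the verdicts, item by item. On the height: the blind forecast of 62.0 kcal/mol for the barrier in electronic energy at B3LYP-D3/TZVP in the gas phase (above the reactant as the data set optimised it on its own) came out 26.2 kcal/mol too low. On the forming bond: the blind forecast of 1.95 Å for C6-O9 at the transition state came out 0.09 Å too short, which counts as a hit. On the breaking bond at C6: the forecast of 2.15 Å for C6-N8 came out 0.37 Å too short. On the position of the saddle point: the blind forecast that the transition state would be late does not hold: this is a central transition state.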